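Begin at the reactant end of the path, before any bond has started to change. Two molecules stand there, an alkyne, `C#CC(C)(C)C(F)(F)F`, and a borane, `CBC`, and the step as drawn, with its reacting atoms labelled, is `CC(C)(C(F)(F)F)[C:6]#[CH:5].C[BH:2]C>>CC(C)(C(F)(F)F)/[CH:6]=[CH:5]/[B:2](C)C`. The step drawn here, read from left to right, is a hydroboration of an alkyne by a free monomeric borane, boron and hydrogen adding to one side over four centres.

Take the alkyne. It is a terminal alkyne: C5 is its end carbon and carries one hydrogen, and C6 is its inner carbon. The substituent on C6 is a quaternary carbon, which bears two methyl groups and a trifluoromethyl group. That carbon stands directly next to the reacting atom C6, while the trifluoromethyl group sits one carbon further out and stands on neither reacting carbon. Now take the borane. B2 carries two methyl groups and H2, three substituents in all, and H2 is the one hydrogen on boron.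

Three bonds are drawn as changing. C5-B2 forms and joins the end carbon of the alkyne to boron. C6-H2 forms and places the hydrogen from boron on the inner carbon. B2-H2 breaks. Two bonds therefore form and one breaks, and each alkyne carbon receives one new single bond. The C5-C6 triple bond of the alkyne is drawn as a double bond in the product.

The other end of the path is `C[B:2](C)/[CH:5]=[CH:6]/C(C)(C)C(F)(F)F`. In this structure C5 carries B2 and its original hydrogen, and C6 carries the former H2 and the quaternary carbon. B2 still has three substituents, the two methyl groups and C5, so a bond to carbon has taken the place of its bond to hydrogen. The two methyl groups on boron keep their bonds as drawn, and so do the quaternary carbon and the groups it bears. Everything drawn as changing therefore lies among C5, C6, B2 and H2, and the path joining the two ends carries these four atoms from one bonding arrangement to the other.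

Counted from the complex of the two partners, the energies are electronic, at B3LYP-D3(BJ)/def2-SVP in the gas phase; how far a bond has come is measured by the share made of its change in Wiberg bond order from end to end of the path. This step's barrier is 5.1 kcal/mol and its reaction energy -50.8 kcal/mol. The saddle point in numbers: C5-B2 1.79 Å (bond order 0.52), C6-H2 1.90 Å (bond order 0.10) and B2-H2 1.24 Å (bond order 0.78). The 92 steps of its class, computed alike, have a median of 28% for how far the three forming and breaking bonds have come at the saddle point, and eight of ten lie between 21% and 34%; here it is 26% on the mean: this step lies inside that span. Up to a reaction energy of -48.9 kcal/mol, their median, these steps make up the more downhill half, with saddle points at a median of 26%; the other half at 29%: 3 points apart, the more downhill half the less far along, but step by step the tie is weak (a correlation of +0.27 between reaction energy and progress; under +0.50): in this class the two halves do not part clearly; this step is of the more downhill half. Three classes computed alike, in the order of their median reaction energies, each with that median and with the median of how far the bonds have come at its saddle points: this step's class, 92 steps: -48.9 kcal/mol, 28%; a ring closure of an N-acyl nitrile imine to a 1,3,4-oxadiazole, 101 steps: -31.7 kcal/mol, 16%; a [2,3]-sigmatropic rearrangement of a propargylic sulfenate to an allenyl sulfoxide, 78 steps: +4.1 kcal/mol, 50%. Within 7 points of the median of this step's class: there lie eight of ten or more of its steps, and so much a next step of the class has to allow for. At the more reliable ωB97M-V/def2-TZVP the median reaction energy for the ring closure of an N-acyl nitrile imine to a 1,3,4-oxadiazole would be about -41 kcal/mol in place of -31.7 kcal/mol. At ωB97M-V/def2-TZVP the median reaction energy for the [2,3]-sigmatropic rearrangement of a propargylic sulfenate to an allenyl sulfoxide would be about -4 kcal/mol in place of +4.1 kcal/mol, so over half of the steps counted for it are downhill, not uphill.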